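`CS[C:1](=[S:8])[O:4][CH2:3][CH2:2]c1ccc(C)cc1`

A: Start with what sits on the reacting atoms. C1 carries a methylthio group, a double bond to S8 and a single bond to O4. O4 links C1 to the methylene C3. C3 is joined to C2, which bears H2 and a phenyl ring with a para methyl group.

B: And the step as drawn?

A: `CS[C:1](=[S:8])[O:4][CH2:3][CH2:2]c1ccc(C)cc1>>CS[C:1]([SH:8])=[O:4].Cc1ccc([CH:2]=[CH2:3])cc1`

B: What is it called?

A: As drawn, from left to right, this step is a Chugaev elimination.

B: Which bonds change?

A: H2-S8 forms, while H2-C2 and C3-O4 break. C2-C3 rises to a double bond, O4-C1 rises to a double bond, and C1-S8 drops to a single bond. The transition state holds a ring of six atoms: S8, C1, O4, C3, C2 and H2.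

B: What would one expect from the structures alone?

A: The forecaster reasoned that the soft sulfur S8 should accept hydrogen readily. It expected the weak carbon-sulfur double bond to give way easily to a strong carbon-oxygen double bond. The forecaster argued that the ring on C2 should lower the barrier through conjugation with the forming alkene. For the reaction energy, the forecaster judged that the exchange of double bonds should be strongly favourable. It reasoned that the remaining bond changes should roughly balance. It expected the reaction to release energy.

B: So how high is the saddle point?

A: What follows is electronic energy at ωB97M-V/def2-TZVP on geometries from B3LYP-D3(BJ)/def2-SVP in the gas phase wherever nothing else is named, with each barrier counted from the reactant at its lowest located minimum. The calculation places the saddle point at a barrier of 44.2 kcal/mol in electronic energy above the reactant at its lowest located minimum at ωB97M-V/def2-TZVP//B3LYP-D3(BJ)/def2-SVP in the gas phase. The blind forecast of 31.0 kcal/mol for the barrier in electronic energy above the reactant at its lowest located minimum at ωB97M-V/def2-TZVP//B3LYP-D3(BJ)/def2-SVP in the gas phase lies 13.2 kcal/mol under the calculated value.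

B: Now the other kinds of energy. What is zero-point energy?

A: It is the vibrational energy that a molecule keeps even in its lowest vibrational state. With that term the saddle point stands at a barrier of 39.4 kcal/mol in electronic energy with zero-point energy above the reactant at its lowest located minimum at ωB97M-V/def2-TZVP//B3LYP-D3(BJ)/def2-SVP in the gas phase. Enthalpy comes to a barrier of 39.5 kcal/mol in enthalpy above the reactant at its lowest located minimum at ωB97M-V/def2-TZVP//B3LYP-D3(BJ)/def2-SVP in the gas phase. Free energy comes next, with a barrier of 39.2 kcal/mol in free energy (harmonic, 1 atm) above the reactant at its lowest located minimum at ωB97M-V/def2-TZVP//B3LYP-D3(BJ)/def2-SVP in the gas phase. Going from electronic energy to free energy (harmonic, 1 atm) at B3LYP-D3(BJ)/def2-SVP in the gas phase lowers the barrier, counted from the reactant at its lowest located minimum, by 5.0 kcal/mol.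

B: And the low modes?

A: Their treatment gives a barrier of 39.4 kcal/mol in free energy (low modes after Grimme, 1 atm) above the reactant at its lowest located minimum at ωB97M-V/def2-TZVP//B3LYP-D3(BJ)/def2-SVP in the gas phase.

B: The standard state?

A: The harmonic treatment gives a barrier of 39.2 kcal/mol in free energy (harmonic, 1 M) above the reactant at its lowest located minimum at ωB97M-V/def2-TZVP//B3LYP-D3(BJ)/def2-SVP in the gas phase. The low-mode treatment gives a barrier of 39.4 kcal/mol in free energy (low modes after Grimme, 1 M) above the reactant at its lowest located minimum at ωB97M-V/def2-TZVP//B3LYP-D3(BJ)/def2-SVP in the gas phase.

B: Is there a second starting point for the count?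

A: The minimum at the reactant end of the path is one. From there the calculation has a barrier of 43.7 kcal/mol in electronic energy above the minimum at the reactant end of the path at ωB97M-V/def2-TZVP//B3LYP-D3(BJ)/def2-SVP in the gas phase.

B: Where does the step lead?

A: The path ends at a reaction energy of 4.9 kcal/mol in electronic energy between the minima at the two ends of the path at ωB97M-V/def2-TZVP//B3LYP-D3(BJ)/def2-SVP in the gas phase. The geometry level gives a reaction energy of 3.5 kcal/mol in electronic energy between the minima at the two ends of the path at B3LYP-D3(BJ)/def2-SVP in the gas phase. The separated products stand at a reaction energy of 11.6 kcal/mol in electronic energy between the separate, relaxed molecules of the two sides at ωB97M-V/def2-TZVP//B3LYP-D3(BJ)/def2-SVP in the gas phase. The blind forecast of -6.0 kcal/mol for the reaction energy in electronic energy between the separate, relaxed molecules of the two sides at ωB97M-V/def2-TZVP//B3LYP-D3(BJ)/def2-SVP in the gas phase lies 17.6 kcal/mol under the calculated value.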